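Picture what the forecaster had on the desk: two drawn molecules, the product, and the list of bonds that change. What was missing? Every number of the calculation. You are in the same position for a moment, so look at the drawings with me.

The reaction is `C=C[C:1]#[N+:7][O-:6].O=C1CCC[CH:8]=[C:3]1Cl>>C=C[C:1]1=[N:7][O:6][C@:3]2(Cl)C(=O)CCC[C@H:8]12`, and partner A is `C=C[C:1]#[N+:7][O-:6]`, which bears C1, O6 and N7, and partner B is `O=C1CCC[CH:8]=[C:3]1Cl`, which bears C3 and C8. In partner A a vinyl group hangs on C1, and the chain runs on from C1 through N7, which carries a formal positive charge, to O6, which carries a formal negative one. Partner B is a ring of six atoms with a ketone group. C3 sits next to that ketone carbon and bears the chlorine, and C8 is its neighbour across the double bond. Which bonds must be made? C1-C8 forms and O6-C3 forms, so a new ring closes onto the old one, and C3 ends up with four neighbours other than hydrogen.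

Now the reasoning from the structures alone. The forecaster reasoned that C8 would be the electrophilic end of the double bond and that the carbon-carbon bond should therefore be the one further on at the saddle point. It thought that the bond from oxygen to the chlorine-bearing carbon should stay the longer of the two. For the barrier, the forecaster argued that the vinyl group would stabilise partner A and should push the climb up somewhat. It reasoned that the ketone and the chlorine would make the double bond poor in electrons, which should pull the climb down again. The forecaster assumed that the chlorine would add some cost at the carbon that becomes quaternary. It expected a strong release of energy overall and concluded that the saddle point should therefore come early, with both new bonds still long.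

Then to what the optimised structures say, starting with geometry. At the saddle point the reacting atoms form a ring of five atoms, and the structure there has C1-C8 at 2.12 Å at the transition state. On this distance, the forecast of 2.15 Å for C1-C8 is 0.03 Å longer than the calculated value and counts as a hit. How about the other end of partner A? The optimised saddle point places O6-C3 at 2.47 Å. The forecast of 2.55 Å for O6-C3 is 0.08 Å longer than the calculated value and counts as a hit.

How far have these two bonds come? A word on the measures is needed here: the charges are IAO charges and the bond orders are of Wiberg's kind, in the IAO basis, at B3LYP-D3(BJ)/def2-SVP. By those measures C1-C8 has made 35% of its change in bond order at the transition state, while O6-C3 has made 16% of its change in bond order. In addition, the two forming bonds have made 26% of their change in bond order on average. As for where the saddle point lies on the path, the blind forecast that the transition state would be early holds: the transition state is early.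

What does it cost to reach this point? You need the convention before any energy: energies are given in electronic energy at ωB97M-V/def2-TZVP//B3LYP-D3(BJ)/def2-SVP in the gas phase, unless something else is named, and a barrier is counted from the complex of the two partners. Splitting the approach into its parts, bending the two molecules into their saddle-point shapes takes an electronic distortion energy of partner A of 18.1 kcal/mol at B3LYP-D3(BJ)/def2-SVP in the gas phase and an electronic distortion energy of partner B of 5.7 kcal/mol at B3LYP-D3(BJ)/def2-SVP in the gas phase. Set against these costs is an electronic interaction energy of -16.8 kcal/mol between the two distorted partners at the transition state at B3LYP-D3(BJ)/def2-SVP in the gas phase. At the far end of the path the calculation finds a -41.4 kcal/mol reaction energy in electronic energy between the minima at the two ends of the path at ωB97M-V/def2-TZVP//B3LYP-D3(BJ)/def2-SVP in the gas phase. And the climb itself comes out as an 18.4 kcal/mol barrier in electronic energy above the complex of the two partners at ωB97M-V/def2-TZVP//B3LYP-D3(BJ)/def2-SVP in the gas phase. Turning to the height, the blind forecast of 12.0 kcal/mol for the barrier in electronic energy above the complex of the two partners at ωB97M-V/def2-TZVP//B3LYP-D3(BJ)/def2-SVP in the gas phase lies 6.4 kcal/mol under the calculated value.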